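Look at the drawing with me: `C=C/[CH:4]=[N+:1](\C)[CH2-:5].COC[CH:7]=[CH2:2]>>C=C[C@@H:4]1[N:1](C)[CH2:5][C@H:7](COC)[CH2:2]1`. Take the left-hand partner, `C=C/[CH:4]=[N+:1](/[CH2-:5])C`. You can see N1 in the middle, with a methyl group on it and a formal positive charge. C4, joined to N1 by a double bond, bears a vinyl group and one hydrogen. C5, on the other side of N1, is a methylene end with the formal negative charge. The vinyl group has a double bond of its own, and you will find it untouched in the product as drawn. Now the right-hand partner, `[CH2:2]=[CH:7]COC`. C7 bears the methoxymethyl group and C2 is a methylene end of the double bond. The oxygen of that group stands one carbon away from C7 and carries a methyl group.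

As drawn, from left to right, this step is a 1,3-dipolar cycloaddition of an azomethine ylide to an alkene.

Now see what the drawing asks for. Two bonds form, C4-C2 and C5-C7. C4-N1 drops to a single bond, and C2-C7 drops to a single bond. The drawn product is a five-membered ring with the nitrogen in it and no formal charges. In that ring, C2 stands between C4 and C7, and C5 stands between N1 and C7. The transition state on this path is endo, with the methoxymethyl group as reference, and the reacting atoms form a ring of five atoms there.

For what follows, unless the sentence names something else, read every energy as electronic energy at B3LYP-D3(BJ)/def2-SVP in the gas phase and every barrier as measured from the complex of the two partners. By bond order is meant the Wiberg bond order in the IAO basis, by charge the IAO charge. Along the path the bonds change in one stage.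

You start at the reactant end of the path. Keep your eye on C4-C2 and C5-C7: the point at 1% of the stretch of the path in which the bonds change has an electronic energy at B3LYP-D3(BJ)/def2-SVP in the gas phase of 1.0 kcal/mol above the complex of the two partners, with 2.76 Å for C4-C2 (bond order 0.08), 2.79 Å for C5-C7 (0.09).

Where does the transition state lie? 34% of the stretch of the path in which the bonds change lies before the transition state. How high does it stand? The calculation finds a barrier that comes to 2.9 kcal/mol in electronic energy above the complex of the two partners at B3LYP-D3(BJ)/def2-SVP in the gas phase. Right beside it stands a barrier that comes to 3.9 kcal/mol in electronic energy above the complex of the two partners at ωB97M-V/def2-TZVP//B3LYP-D3(BJ)/def2-SVP in the gas phase. How far have the two forming bonds come at the transition state? The two forming bonds have made 24% of their change in bond order at the transition state, on average: by that measure (under 40% early, over 60% late) it is early; where it lies on the way, in per cent of the stretch, is another measure.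

Turn again to C4-C2 and C5-C7, the two new bonds: the point at 34% of the stretch of the path in which the bonds change has an electronic energy at B3LYP-D3(BJ)/def2-SVP in the gas phase of 2.9 kcal/mol above the complex of the two partners, with 2.47 Å for C4-C2 (bond order 0.24), 2.38 Å for C5-C7 (0.28). The point at 34% of that stretch is not the path's end: its energy stands 51.4 kcal/mol above the minimum at the product end of the path. Across the step the calculation gives a reaction energy of -48.5 kcal/mol in electronic energy between the minima at the two ends of the path at B3LYP-D3(BJ)/def2-SVP in the gas phase. For steps of this kind the more reliable ωB97M-V/def2-TZVP puts the reaction energy about 9 kcal/mol lower than B3LYP-D3(BJ)/def2-SVP does, which would make it about -58 kcal/mol for this step.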